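Both reactions join the carbonyl group of `[O:4]=[CH:9]C1CC1` to a conjugated diene, and the drawn structures differ at one place. The hydrogen member uses `[CH2:5]=[CH:8][CH:3]=[CH2:2]`; the fluoro member uses `[CH2:2]=[CH:3]/[CH:8]=[CH:5]/F`. The varied group stands on C5, a terminal carbon of the diene, and this atom gains a bond: C5-C9 forms to the carbonyl carbon, which carries the cyclopropyl ring. At the opposite terminus C2-O4 forms. C8-C3 rises to a double bond, while C5-C8, C3-C2 and C9-O4 each drop to a single bond. A six-membered ring results, drawn as `C1=CC[C@H](C2CC2)OC1` and `F[C@H]1C=CCO[C@@H]1C1CC1`. Each member passes through an exo transition state, with the reacting atoms in a ring of six.

The forecaster reasoned that the inductive withdrawal of fluorine would outweigh the donation from its lone pairs. That withdrawal should leave the fluorinated diene the poorer partner for the carbonyl. The forecaster also expected repulsion from the fluorine lone pairs near the developing C5-C9 bond. A partly formed bond at a fluorinated carbon should be weaker and more polar as well. The forecaster concluded that the hydrogen member would have the lower barrier and that the fluoro member would lie above it by a stated gap.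

What follows is electronic energy at ωB97M-V/def2-TZVP on geometries from B3LYP-D3(BJ)/def2-SVP in the gas phase wherever nothing else is named, with each barrier counted from the separated molecules. The blind forecast that the hydrogen member would have the lower barrier does not hold: the barrier in electronic energy above the separated molecules at ωB97M-V/def2-TZVP//B3LYP-D3(BJ)/def2-SVP in the gas phase for the fluoro member, 29.0 kcal/mol, is lower than that for the hydrogen member, 30.1 kcal/mol. On the size of the difference, the blind forecast of 2.0 kcal/mol for the gap by which the hydrogen member would lie below the other, both barriers taken in electronic energy above the separated molecules at ωB97M-V/def2-TZVP//B3LYP-D3(BJ)/def2-SVP in the gas phase, came out 3.1 kcal/mol too large. In the calculation, the barrier in electronic energy above the separated molecules at ωB97M-V/def2-TZVP//B3LYP-D3(BJ)/def2-SVP in the gas phase of the fluoro member lies 1.1 kcal/mol below that of the hydrogen member.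

The question at the transition state concerns C5-C9, the bond at the changed carbon, and then C2-O4 at the opposite terminus. Bond orders are Wiberg bond orders in the IAO basis, at B3LYP-D3(BJ)/def2-SVP. Across the pair, the two members are about the same in the C5-C9 distance, the C2-O4 distance, the mean share of their change in bond order that the two forming bonds have made and the synchronicity, all at the transition state. Along the reaction path, the transition state is central in both members.

At the product end of the path the calculation gives a reaction energy for the hydrogen member of -24.1 kcal/mol in electronic energy between the separate, relaxed molecules of the two sides at ωB97M-V/def2-TZVP//B3LYP-D3(BJ)/def2-SVP in the gas phase. Beside it stands a reaction energy for the fluoro member of -25.1 kcal/mol in electronic energy between the separate, relaxed molecules of the two sides at ωB97M-V/def2-TZVP//B3LYP-D3(BJ)/def2-SVP in the gas phase. A final comparison concerns the method that supplied the geometries, where the barrier in electronic energy above the separated molecules at B3LYP-D3(BJ)/def2-SVP in the gas phase for the fluoro member, 23.4 kcal/mol, is lower than that for the hydrogen member, 25.4 kcal/mol.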